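Where between reactant and product does the saddle point lie when the carbon and the sulfur ends of one small molecule have to reach across to both ends of a carbon-nitrogen double bond?

The step as drawn is `N#CC[C:5]#[N+:7][S-:8].N#CC[N:6]=[CH2:4]>>N#CC[C:5]1=[N:7][S:8][N:6](CC#N)[CH2:4]1`.

The step drawn here, read from left to right, is a 1,3-dipolar cycloaddition of a nitrile sulfide to an imine. This way round is computed here as a rival to the other one; whether partners of these two kinds take it in an experiment is not said here. Of the two molecules, partner A is `N#CC[C:5]#[N+:7][S-:8]`, which bears C5, N7 and S8, and partner B is `[CH2:4]=[N:6]CC#N`, which bears C4 and N6.

Which bonds have to change? Two bonds form, C5-C4 and S8-N6. In the drawing, C5-N7 drops to a double bond and C4-N6 drops to a single bond. The product holds a five-membered ring. Inside it, N7 and S8 are bonded to each other.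

What sits on the reacting atoms? A cyanomethyl group stands on C5 and another on N6, and C4 is a methylene end. N7 and S8 carry no substituent.

How long are the new bonds at the saddle point? The optimised structure has 2.09 Å for C5-C4 and 2.62 Å for S8-N6 at the transition state. The finished ring has C5-C4 measuring 1.53 Å at the product end of the path and S8-N6 measuring 1.76 Å.

Bond orders are Wiberg bond orders in the IAO basis and charges are IAO charges, at B3LYP-D3(BJ)/def2-SVP. How far have the bonds moved by the saddle point? C5-C4 has made 38% of its change in bond order at the transition state, and S8-N6 has made 29% of its change in bond order. The two forming bonds have made 34% of their change in bond order on average, and this is an early transition state. Along the path the bonds change in one stage.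

Which partner gives electrons as the ring closes? Partner A has given up 0.11 e of charge at the transition state, and partner B has taken up 0.11 e of charge at the transition state. Which pair of frontier orbitals stands closer in energy? The gap from the HOMO of partner A to the LUMO of partner B at B3LYP-D3(BJ)/def2-SVP, 5.4 eV, is smaller than the gap from the HOMO of partner B to the LUMO of partner A at B3LYP-D3(BJ)/def2-SVP, 6.6 eV.

How high is the climb to this saddle point? Barriers are counted from the complex of the two partners; unless something else is named they are given in free energy (harmonic, 1 M), in the gas phase, at ωB97M-V/def2-TZVP//B3LYP-D3(BJ)/def2-SVP. The calculation gives a barrier of 23.3 kcal/mol in free energy (harmonic, 1 M) above the complex of the two partners at ωB97M-V/def2-TZVP//B3LYP-D3(BJ)/def2-SVP in the gas phase.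

What does it cost, in electronic energy, to bend each partner into shape? The electronic distortion energy of partner B at B3LYP-D3(BJ)/def2-SVP in the gas phase, 7.9 kcal/mol, is smaller than that of partner A, 17.2 kcal/mol. The 17.2 kcal/mol of electronic energy to distort partner A, the 7.9 kcal/mol of electronic energy to distort partner B and the electronic interaction energy of -20.6 kcal/mol between them add up to the barrier of 4.5 kcal/mol in electronic energy above the separated molecules at B3LYP-D3(BJ)/def2-SVP in the gas phase.

Where does the step end? The path ends with a reaction energy of -27.5 kcal/mol in free energy (harmonic, 1 M) between the minima at the two ends of the path at ωB97M-V/def2-TZVP//B3LYP-D3(BJ)/def2-SVP in the gas phase.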